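`CC[C:8]1=[CH:6][CH:5]=[CH:3]C1.C[C:4]#[C:7]C#N`

Notes on one saddle point. The ring to watch has six atoms at the saddle point, C8, C6, C5, C3, C7 and C4, in this step: `CC[C:8]1=[CH:6][CH:5]=[CH:3]C1.C[C:4]#[C:7]C#N>>CC[C@:8]12C[C@H:3]([CH:5]=[CH:6]1)[C:7](C#N)=[C:4]2C`. On the left, C8 carries the ethyl group and sits in a five-membered ring with C6, C5, C3 and an unlabelled methylene carbon. That ring holds the double bonds C8-C6 and C5-C3. In the other molecule, C4 carries a methyl group and C7 a cyano group. Two bonds form: C8-C4 and C3-C7. C8-C6 and C5-C3 each drop to a single bond, C6-C5 rises to a double bond, and C4-C7 goes from triple to double as drawn. The methylene carbon ends up as a one-atom bridge between C8 and C3. The step drawn here, read from left to right, is a Diels-Alder reaction with an alkyne as the dienophile.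

The saddle point and the minima on both sides were optimised at B3LYP-D3(BJ)/def2-SVP in the gas phase. The calculations at M06-2X/6-311+G(d,p) and PBE0-D3(BJ)/def2-TZVP are single points on those geometries. Open questions for later me: how high is the barrier at each of these three levels? How far does the number move from the geometry's own level to each of the others? And what reaction energy does each level give for the step as drawn?

Before any energy, the convention for these notes: unless something else is named, an energy here is an electronic energy at B3LYP-D3(BJ)/def2-SVP in the gas phase and a barrier is counted from the separated molecules.

I note the shifts ahead of the barriers themselves, one level at a time. In electronic energy in the gas phase, the change from B3LYP-D3(BJ)/def2-SVP to M06-2X/6-311+G(d,p)//B3LYP-D3(BJ)/def2-SVP raises the barrier, counted from the separated molecules, by 3.3 kcal/mol. The second single-point level gets the same treatment. In electronic energy in the gas phase, the change from B3LYP-D3(BJ)/def2-SVP to PBE0-D3(BJ)/def2-TZVP//B3LYP-D3(BJ)/def2-SVP moves the barrier, counted from the separated molecules, by 0.1 kcal/mol: the two values count as about the same.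

With the shifts noted, I turn to the barriers themselves, starting from the geometry's own level. On the geometries optimised at B3LYP-D3(BJ)/def2-SVP, the saddle point's and those of the minima on both sides, the barrier in electronic energy above the separated molecules in the gas phase comes to 13.9 kcal/mol at B3LYP-D3(BJ)/def2-SVP, 17.2 kcal/mol at M06-2X/6-311+G(d,p) and 14.0 kcal/mol at PBE0-D3(BJ)/def2-TZVP.

Now the energy between the two sides of the drawn step. At the geometry's own level, the calculation gives a -34.8 kcal/mol reaction energy between the separate, relaxed molecules of the two sides, in electronic energy at B3LYP-D3(BJ)/def2-SVP in the gas phase. Next, in the same order of levels, stands a -35.3 kcal/mol reaction energy between the separate, relaxed molecules of the two sides, in electronic energy at M06-2X/6-311+G(d,p)//B3LYP-D3(BJ)/def2-SVP in the gas phase. The third entry in my notes is a -39.9 kcal/mol reaction energy between the separate, relaxed molecules of the two sides, in electronic energy at PBE0-D3(BJ)/def2-TZVP//B3LYP-D3(BJ)/def2-SVP in the gas phase.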